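Which bonds have to be made and broken in `C[S@@:1]([CH2:8][C:5](OC(F)(F)F)=[CH2:9])=[O:2]>>C[S:1][O:2][CH2:9][C:5](OC(F)(F)F)=[CH2:8]`?

C9-O2 has to form and C8-S1 has to break. As drawn, from left to right, this step is a [2,3]-sigmatropic rearrangement of an allylic sulfoxide or selenoxide (the Mislow-Evans type). The reactant is a sulfoxide whose sulfur, S1, carries a methyl group, the doubly bonded oxygen O2 and the methylene carbon C8, and the drawing marks S1 as a stereocentre. C8 is joined to C5, which bears the trifluoromethoxy group through that group's oxygen and has a double bond to the terminal methylene carbon C9. In the drawn product, C5-C8 rises to a double bond, C9-C5 drops to a single bond, and S1-O2 drops to a single bond. The product has S1 bonded to the methyl group and to O2 alone, and O2 bonded to C9, with C8 as the new terminal methylene carbon. Its drawing marks no stereocentre. At the saddle point the reacting atoms S1, O2, C9, C5 and C8 form a ring of five atoms.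

Barriers are told in electronic energy, at B3LYP-D3(BJ)/def2-SVP; the geometries are those optimised in the gas phase, and a solvent model enters by single-point energies on them; every barrier is taken from the reactant at its lowest located minimum. The barrier of this step is 16.2 kcal/mol in the gas phase, 16.9 kcal/mol in a conductor-like polarizable continuum model of toluene, a shift of +0.7 kcal/mol with the change of medium. Across the 157 steps counted in this class, the same change of medium shifts the barrier by +1.5 kcal/mol in the median, and by +1.0 kcal/mol to +1.8 kcal/mol in eight of ten; this step belongs to those counted and lies below that span. With a further step of the class in view, the barrier in the gas phase plus 1.5 kcal/mol serves as the estimate of the one in the conductor-like model of toluene, in most cases within 0.5 kcal/mol, the farthest that the span runs from its median; the margin tells how well the one medium's barrier can stand in for the other's, nothing on the continuum model's accuracy. Taking this step as the case, 16.2 kcal/mol plus 1.5 kcal/mol is 17.7 kcal/mol, and the calculation in the conductor-like model of toluene has 16.9 kcal/mol; the two lie 0.8 kcal/mol apart, outside the margin; without the 1.5 kcal/mol of the rule the gap is 0.7 kcal/mol, the smaller of the two: here the 1.5 kcal/mol takes the estimate further off.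

How often such an estimate holds was counted on some computed cases of the class; for further cases it may hold less often.

B3LYP-D3(BJ)/def2-SVP puts this step's gas-phase barrier too low: on the same geometries ωB97M-V/def2-TZVP gives 28.0 kcal/mol.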